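Study notes for later me, on this step: `C[N-:7][N+:5]#[C:6]c1ccc(F)cc1.CO[C:2]#[C:8]C>>CO[c:2]1[n:7](C)[n:5][c:6](-c2ccc(F)cc2)[c:8]1C`.

The forecaster's first thought was that the linear three-atom dipole should add across the triple bond and close a five-membered ring. The step drawn here, read from left to right, is a 1,3-dipolar cycloaddition of a nitrile imine to an alkyne. Partner A is `C[N-:7][N+:5]#[C:6]c1ccc(F)cc1`, which bears N5, C6 and N7, and partner B is `C[C:8]#[C:2]OC`, which bears C2 and C8.

Read the drawing slowly. In partner A the chain runs C6, N5, N7, with the positive charge on N5 and the negative charge on N7. C6 carries the fluorophenyl ring and N7 carries a methyl group. In partner B a triple bond joins C2 and C8, with the methoxy group on C2 and a methyl group on C8. Two bonds form, C6-C8 and N7-C2. In the product C2, N7, N5, C6 and C8 make up a five-membered ring.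

The forecaster reasoned that the methoxy group would polarize the triple bond. It expected C2 to be the electrophilic end and C8 to be the nucleophilic end with the larger donor coefficient. On partner A it expected C6 to be the electrophilic site and N7 to be the nucleophilic one. The forecaster concluded that the two new bonds would pair matched polarities. The methoxy donor and that match should ease the climb, the forecaster argued, while the bending of the dipole and the splaying of the alkyne substituents should still cost energy. The forecaster reasoned that closing the ring would release a great deal of energy, and that this would push the transition state toward the reactant side. Long forming bonds should point the same way. The forecaster judged C8 reaching for C6 to be the main interaction. It expected C6-C8 to be the more advanced of the two bonds at the saddle point, and it expected N7-C2 to trail.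

Now the calculation, beginning with the saddle point, which has a single imaginary frequency of 355i cm-1. How wide are the gaps between the reacting atoms there? The optimised structure has C6-C8 at 2.43 Å at the transition state. The forecast of 2.20 Å for C6-C8 turned out 0.23 Å too short. At the nitrogen end of the new ring the calculation finds N7-C2 at 2.37 Å. The forecast of 2.50 Å for N7-C2 turned out 0.13 Å too long, which counts as a hit. For scale, the path ends with C6-C8 at 1.43 Å at the product end of the path and N7-C2 at 1.37 Å.

Next, how far the bonding has come. By bond order is meant the Wiberg bond order in the IAO basis, by charge the IAO charge, at B3LYP-D3(BJ)/def2-SVP. The two new contacts carry a bond order of 0.19 for C6-C8 at the transition state and a bond order of 0.18 for N7-C2. The bonds already present in the partners stand at a bond order of 1.45 for N5-N7, a bond order of 2.03 for C6-N5 and a bond order of 2.48 for C8-C2. The two forming bonds have made 15% of their change in bond order on average. As for the position of the saddle point on the path, the blind forecast that the transition state would be early holds: this is an early transition state. The same structure has a synchronicity of 1.00 at the transition state. The path runs in one stage, and along the path C6-C8 and N7-C2 change together. So the forecaster's guess that C6-C8 would lead and N7-C2 would trail does not hold.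

Frontier orbitals of the separate molecules: the HOMO of partner A at -5.9 eV at B3LYP-D3(BJ)/def2-SVP and the LUMO of partner A at -1.5 eV at B3LYP-D3(BJ)/def2-SVP. On the other molecule come the HOMO of partner B at -6.2 eV at B3LYP-D3(BJ)/def2-SVP and the LUMO of partner B at 1.5 eV at B3LYP-D3(BJ)/def2-SVP. Crossing the two, the gap from the HOMO of partner B to the LUMO of partner A at B3LYP-D3(BJ)/def2-SVP, 4.7 eV, is smaller than the gap from the HOMO of partner A to the LUMO of partner B at B3LYP-D3(BJ)/def2-SVP, 7.4 eV.

Energies last. Energies are given in electronic energy at ωB97M-V/def2-TZVP//B3LYP-D3(BJ)/def2-SVP in the gas phase and a barrier is counted from the separated molecules, unless something else is named. Across the whole step the calculation has a -118.5 kcal/mol reaction energy at ωB97M-V/def2-TZVP//B3LYP-D3(BJ)/def2-SVP in the gas phase, in electronic energy, between the separate, relaxed molecules of the two sides. For the split into distortion and interaction, the 10.5 kcal/mol of electronic energy to distort partner A, the 8.5 kcal/mol of electronic energy to distort partner B and the electronic interaction energy of -14.1 kcal/mol between them add up to the barrier of 4.9 kcal/mol in electronic energy above the separated molecules at B3LYP-D3(BJ)/def2-SVP in the gas phase. The climb itself comes out as a barrier of 8.8 kcal/mol at ωB97M-V/def2-TZVP//B3LYP-D3(BJ)/def2-SVP in the gas phase, in electronic energy, above the separated molecules. The blind forecast of 11.0 kcal/mol for the barrier in electronic energy above the separated molecules at ωB97M-V/def2-TZVP//B3LYP-D3(BJ)/def2-SVP in the gas phase turned out 2.2 kcal/mol too high.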